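The question: for the step `COC(=O)[C:2]1=[CH:4][C@H:9]2C[C@@H](C)[C@@H:8]1[O:1][C:7]2=O>>COC(=O)[C:2]1=[CH:8][C@H](C)C[CH:9]=[CH:4]1.O=[C:7]=[O:1]`, which bonds change, how high is the barrier, and what does the transition state look like?

The forecaster pictured the bridge of O1 and C7 leaving as carbon dioxide in one concerted event. The step drawn here, read from left to right, is a retro-Diels-Alder loss of carbon dioxide from the bicyclic adduct of a 2-pyrone and an alkene.

Read off the drawing, the reactant is a six-membered carbon ring spanned by a two-atom lactone bridge. C8 carries O1, O1 is bonded to C7, C7 bears the carbonyl oxygen, and C7 is bonded to C9. C8 and C9 are the two bridgeheads. C2 carries the ester group and is double-bonded to C4, and C4 joins C9. On the other side of the ring, C9 and C8 are linked through a methylene carbon and the carbon that bears the methyl group. The product side shows what must change. C9-C7 breaks, and C8-O1 breaks. C2-C8 rises to a double bond, C9-C4 rises to a double bond, and C4-C2 drops to a single bond. O1-C7 rises to a double bond, and the bridge departs as carbon dioxide. The ring keeps its six carbons and ends as a diene with the ester group on C2.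

The forecaster reasoned that the two breaks would share one transition state. It thought the two bonds unequal. The forecaster judged the carbon-oxygen bond at C8 to be the weaker of the pair. It reasoned that O1 could begin to lend lone-pair density to the forming carbonyl of carbon dioxide. C8-O1 should therefore be stretched more at the transition state than C9-C7. The forecaster argued that the ester group on C2 should help the developing diene character at C2 and C8. It reasoned that this help should lower the barrier against a lactone without that group. The forecaster expected only a small influence from the methyl group. It thought that a pericyclic path should keep the barrier below the cost of plain bond dissociation. The forecaster pictured both bonds as stretched past their normal lengths but still unbroken. It judged the carbon framework to be only partly flattened toward the diene. It concluded that the transition state should be central.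

Now the calculation. What follows is electronic energy at B3LYP-D3(BJ)/def2-TZVP on geometries from B3LYP-D3(BJ)/def2-SVP in the gas phase, with each barrier counted from the reactant at its lowest located minimum, wherever nothing else is named.

Energy comes first. Across the whole step the calculation has a -7.9 kcal/mol reaction energy in electronic energy between the separate, relaxed molecules of the two sides at B3LYP-D3(BJ)/def2-TZVP//B3LYP-D3(BJ)/def2-SVP in the gas phase. The height of the step comes out as a 29.9 kcal/mol barrier in electronic energy above the reactant at its lowest located minimum at B3LYP-D3(BJ)/def2-TZVP//B3LYP-D3(BJ)/def2-SVP in the gas phase. The blind forecast of 31.0 kcal/mol for the barrier in electronic energy above the reactant at its lowest located minimum at B3LYP-D3(BJ)/def2-TZVP//B3LYP-D3(BJ)/def2-SVP in the gas phase turned out 1.1 kcal/mol too high, which counts as a hit.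

Next come the two breaking bonds. The carbon-carbon bond of the bridge shows C9-C7 measuring 1.53 Å at the reactant end of the path, then C9-C7 measuring 1.83 Å at the transition state. The forecast of 2.15 Å for C9-C7 turned out 0.32 Å too long. For the carbon-oxygen bond, the optimised structures have C8-O1 measuring 1.45 Å at the reactant end of the path, then C8-O1 measuring 2.15 Å at the transition state. The forecast of 2.25 Å for C8-O1 turned out 0.10 Å too long, which counts as a hit.

What do the electrons do meanwhile? By bond order is meant the Wiberg bond order in the IAO basis, by charge the IAO charge, at B3LYP-D3(BJ)/def2-SVP. The bond order of C9-C7 at the transition state, 0.54, is larger than that of C8-O1, 0.28. Around the ring, the saddle point carries a bond order of 1.38 for C2-C8 at the transition state and a bond order of 1.32 for C9-C4. Between those two stands a bond order of 1.37 for C4-C2. Inside the departing unit, the same structure has a bond order of 1.53 for O1-C7. On the oxygen of the bridge, the calculation has O1 with a charge of -0.34 e at the reactant end of the path and O1 with a charge of -0.43 e at the transition state. Its partner atom shows C7 with a charge of 0.51 e at the reactant end of the path and C7 with a charge of 0.53 e at the transition state.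

How far along is each breaking bond? C9-C7 has covered 42% of the way to its product bond order, and C8-O1 has covered 69% of the way to its product bond order. C8-O1 is further along than C9-C7 at the transition state. The path has a single stage. On average the two breaking bonds stand at 55% of their change in bond order at the transition state. The blind forecast that the transition state would be central holds: the transition state is central. On the same geometries the more reliable ωB97M-V/def2-TZVP gives this step a barrier of 38.9 kcal/mol and a reaction energy of -0.7 kcal/mol.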